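`COc1cccc([C-:4]([CH:9]=[CH2:7])[N+:1]#[C:8]C)c1>>COc1cccc([C:4]2=[CH:9][CH2:7][C:8](C)=[N:1]2)c1`

`CO[C-:4]([CH:9]=[CH2:7])[N+:1]#[C:8]C>>CO[C:4]1=[CH:9][CH2:7][C:8](C)=[N:1]1`

The two reactions shown share their class: either one, taken from left to right as drawn, is a 1,5-electrocyclisation of a C-vinyl nitrile ylide.

In both the 3-methoxyphenyl member and the methoxy member, the same chain of five atoms reacts: a vinyl group, C9 and C7, stands on C4, and C4 is joined to N1, which is triply bonded to C8, the carbon that carries a methyl group. On the left-hand side each molecule is open-chained, with a formal negative charge on C4 and a formal positive charge on N1. The right-hand side of each reaction is a neutral five-membered ring with one nitrogen atom. That ring runs through C4, C9, C7, C8 and N1. The one new connection between atoms is the single bond C8-C7, which closes the ring. C4-C9 rises to a double bond. C9-C7 drops to a single bond. C8-N1 is drawn triple on the left-hand side and double on the right-hand side. The formal charges are gone. The one group changed is the substituent on C4, and it sits on that atom on both sides. In the methoxy member its oxygen atom is bonded directly to C4. In the 3-methoxyphenyl member a carbon of the benzene ring is bonded to C4, and the methoxy group of that ring stands further off, meta to this link.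

What is compared throughout is the reaction energy at B3LYP-D3(BJ)/def2-SVP in the gas phase; neither kind of energy has structures of its own: structures and harmonic frequencies are those of B3LYP-D3(BJ)/def2-SVP; for both members the reaction energy is taken between the reactant and the product, each at its lowest located minimum, right-hand side less left-hand side; which member has the lower, that is the more negative, reaction energy is said only for differences above 1.0 kcal/mol; each free energy is that of ideal gases at 1 atm and 298.15 K. In electronic energy the reaction energy of the 3-methoxyphenyl member is -43.5 kcal/mol and that of the methoxy member -45.8 kcal/mol; the two differ by 2.3 kcal/mol, with the methoxy member the lower. Taken in free energy, the reaction energy is -39.7 kcal/mol in the 3-methoxyphenyl member's case and -41.8 kcal/mol in the methoxy member's; the two differ by 2.1 kcal/mol, with the methoxy member the lower. The difference, the methoxy member's reaction energy less the 3-methoxyphenyl member's, is itself a reaction energy: that of a formal exchange, the methoxy member's reaction run forwards and the 3-methoxyphenyl member's run backwards. As the kind of energy changes, the 3-methoxyphenyl member's reaction energy shifts by +3.8 kcal/mol, the methoxy member's by +4.0 kcal/mol; the difference reads -2.3 kcal/mol in electronic energy and -2.1 kcal/mol in free energy and so changes by 0.2 kcal/mol. For 121 counted pairs from 108 reactions of the class, by size, reaction energies shift by 3.9 kcal/mol in the median and differences change by 0.7 kcal/mol; eight in ten differences change by no more than 1.1 kcal/mol; 82 pairs can be ranked in electronic energy, and in free energy the ranking is unchanged in 79, reversed in none and lost, as too close, in 3; this pair is one of the pairs counted for the class. For one more pair from the class, take the difference in free energy to be its value in electronic energy: within 1.1 kcal/mol of that value eight times out of ten; of the 82 ranked pairs the ranking survives in 79; one reaction energy alone shifts by 3.9 kcal/mol in the median, at least double the 0.7 kcal/mol of a difference; whether the harmonic treatment is right in itself, these counts do not say. Carried over unchanged, this pair's difference would be off by 0.2 kcal/mol, within the 1.1 kcal/mol allowed; the methoxy member stays the lower member, in electronic energy and in free energy.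

How often such an estimate holds was counted on some computed cases of the class; for further cases it may hold less often.

On the same geometries the more reliable ωB97M-V/def2-TZVP gives electronic reaction energies of -52.5 kcal/mol for the 3-methoxyphenyl member and -54.4 kcal/mol for the methoxy member.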